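`C=CC(=O)OC[CH:6]=[CH2:1].FC(F)(F)[C:8](=[O:7])[O:4][OH:3]`

Notes on this one, straight from the drawing. The alkene end C1 is a methylene, C6 carries one hydrogen and a methylene linked to the ester oxygen of an acrylate, and next to the peroxide oxygens stands a carbonyl carbon, C8, with a trifluoromethyl group on it: `C=CC(=O)OC[CH:6]=[CH2:1].FC(F)(F)[C:8](=[O:7])[O:4][OH:3]>>C=CC(=O)OC[C@H:6]1[CH2:1][O:3]1.FC(F)(F)[C:8]([OH:7])=[O:4]`. The step drawn here, read from left to right, is an epoxidation of an alkene by a peracid (the Prilezhaev reaction).

Two molecules stand on the left. One is the allyl ester of acrylic acid, and its allyl double bond, C1 to C6, is the one that reacts. The other is trifluoroperacetic acid: C8 holds the carbonyl oxygen O7 and the single-bonded O4, O4 is joined to O3, and O3 carries the hydrogen H3. Two molecules stand on the right as well: glycidyl acrylate, the epoxide of that ester, and trifluoroacetic acid. Three bonds are new on the product side: C1-O3, C6-O3 and H3-O7. Two bonds are gone: O3-O4 and O3-H3. O3 passes from O4 to the two alkene carbons, and H3 passes from O3 to O7. C1-C6 drops to a single bond. In the acid, C8-O7 drops to a single bond, and O4-C8 rises to a double bond. The epoxide ring of the product has three members. C6 is drawn as a stereocentre there, with one configuration given.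

By reaction energy is meant the difference between the separate, relaxed molecules of the two sides; one set of geometries, optimised at B3LYP-D3(BJ)/def2-SVP, serves both levels; the comparison is of electronic energies in the gas phase. From B3LYP-D3(BJ)/def2-SVP to ωB97M-V/def2-TZVP this step's reaction energy goes from -51.9 kcal/mol to -53.0 kcal/mol: a shift of -1.1 kcal/mol. For this class (503 counted steps), the shift has a median of -2.0 kcal/mol, eight of ten from -2.8 kcal/mol to -1.4 kcal/mol; this step, one of those counted, lies over that span. Given a further step of the class, take 2.0 kcal/mol off the value at B3LYP-D3(BJ)/def2-SVP, and the result estimates that step's reaction energy at ωB97M-V/def2-TZVP; 0.8 kcal/mol is the margin, that span's farthest reach from its median; such a margin covers the move from one level to the other and says nothing of the error left at the second. On this step: -51.9 kcal/mol less 2.0 kcal/mol gives -53.9 kcal/mol; the value computed at ωB97M-V/def2-TZVP is -53.0 kcal/mol; the difference, 0.9 kcal/mol, is outside the margin.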